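Start at the reactant end of the path, before any bond has started to change. The reaction as drawn is `COC(=O)Oc1cc[c:6](-[c:9]2[n:8][o:3][c:4](=O)[o:2]2)cc1>>COC(=O)Oc1cc[c:6]([N:8]=[C:9]=[O:2])cc1.O=[C:4]=[O:3]`. The step drawn here, read from left to right, is a loss of carbon dioxide from a dioxazolone to an isocyanate (the Lossen type).

On the left stands a single molecule: a benzene ring with two substituents para to each other. One is a methyl carbonate group, joined to the benzene ring through an oxygen. The other is a heterocycle, a five-membered ring of two carbons, two oxygens and one nitrogen. All of the reacting atoms belong to this heterocycle, apart from the benzene carbon that holds it.

That benzene carbon is C6, and each of its two neighbours in the benzene ring carries a hydrogen. C6 is bonded to C9, which has a double bond to N8 and a single bond to O2. N8 is bonded to O3, O3 is bonded to C4, and C4 is bonded to O2. C4 also carries a carbonyl oxygen outside the heterocycle, which gives it three oxygens in all. N8 bears no substituent of its own, only its two bonds inside the heterocycle.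

On the right stand two molecules. In the larger one the benzene ring still has its methyl carbonate group, but C6 now holds N8, N8 has a double bond to C9, and C9 has a double bond to O2. That chain is the isocyanate group. The smaller one is carbon dioxide, made of C4, O3 and the carbonyl oxygen.

Now the bookkeeping. C6-C9 breaks, which takes the aryl group off carbon. C6-N8 forms, which puts the aryl group on nitrogen. N8-O3 breaks. C4-O2 breaks. These last two breaks open the heterocycle and let C4 leave with its two oxygens. Two further bonds stay in place: C9-O2 rises to a double bond, and O3-C4 rises to a double bond. All six changes belong to the same step, and the methyl carbonate group is drawn the same on both sides.

Counted from the minimum at the reactant end of the path, the energies are electronic, at B3LYP-D3(BJ)/def2-SVP in the gas phase; how far a bond has come is measured by the share made of its change in Wiberg bond order from end to end of the path. 41.9 kcal/mol is the barrier, -45.3 kcal/mol the reaction energy. The saddle point in numbers: C6-N8 2.13 Å (bond order 0.18), C6-C9 1.52 Å (bond order 0.85), N8-O3 1.94 Å (bond order 0.34) and C4-O2 2.07 Å (bond order 0.23). The 65 steps of its class, computed alike, have a median of 45% for how far the four forming and breaking bonds have come at the saddle point, and eight of ten lie between 44% and 46%; here it is 45% on the mean: this step lies at that median. Of these steps the half with a reaction energy of -46.0 kcal/mol or under has its saddle points at a median of 45%, the other half at 46%: within a point of each other: in this class the two halves do not part; this step is of the less downhill half. Three classes, computed alike and ordered by their median reaction energies, each with that median and, behind it, the median of how far the bonds have come at its saddle points: this step's own class, 65 steps: -46.0 kcal/mol, 45%; 614 steps of the kind a hetero-Diels-Alder reaction of a diene with a heterodienophile: -15.4 kcal/mol, 43%; 143 steps of the kind a [2+2] cycloreversion of a beta-lactone to a ketene and a carbonyl compound: +25.4 kcal/mol, 62%. On a next step of this step's class allow for one point to either side of the class's median: eight of ten or more of its steps lie within that.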